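`C[N-:6][N+:9]#[C:8]c1ccc(F)cc1.C[C:7]#[C:1]C(F)F`

I begin with the ring of five reacting atoms, N6, N9, C8, C1 and C7, and with the reaction as drawn: `C[N-:6][N+:9]#[C:8]c1ccc(F)cc1.C[C:7]#[C:1]C(F)F>>C[n:6]1[n:9][c:8](-c2ccc(F)cc2)[c:1](C(F)F)[c:7]1C`.

As drawn, from left to right, this step is a 1,3-dipolar cycloaddition of a nitrile imine to an alkyne.

I read the left side. N6 carries a methyl group and the negative charge. N9 carries the positive charge and a triple bond to C8. C8 carries the fluorophenyl ring. In the alkyne, C7 carries a methyl group, C1 carries the difluoromethyl group, and C1-C7 is the triple bond. Two bonds form: C8-C1 and N6-C7. Those two close the ring.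

Now my questions. How high is the saddle point? When I say the barrier, which number do I mean? How far does that number move with the kind of energy, and how far with the level of theory?

I fix my convention now: unless something else is named, an energy here is an electronic energy at ωB97M-V/def2-TZVP on geometries from B3LYP-D3(BJ)/def2-SVP in the gas phase and a barrier is counted from the complex of the two partners. The bare electronic energy gives an 11.5 kcal/mol barrier at ωB97M-V/def2-TZVP//B3LYP-D3(BJ)/def2-SVP in the gas phase, in electronic energy, above the complex of the two partners. With zero-point energy in, I get an 11.6 kcal/mol barrier at ωB97M-V/def2-TZVP//B3LYP-D3(BJ)/def2-SVP in the gas phase, in electronic energy with zero-point energy, above the complex of the two partners. Enthalpy brings a 10.7 kcal/mol barrier at ωB97M-V/def2-TZVP//B3LYP-D3(BJ)/def2-SVP in the gas phase, in enthalpy, above the complex of the two partners.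

I turn to free energy. The free energy of activation is the free-energy difference between the saddle point and the starting minimum, with the thermal terms included beside the electronic energy. For the harmonic treatment I write down a 13.4 kcal/mol barrier at ωB97M-V/def2-TZVP//B3LYP-D3(BJ)/def2-SVP in the gas phase, in free energy (harmonic, 1 atm), above the complex of the two partners. Changing the standard state, I write down a 13.4 kcal/mol barrier at ωB97M-V/def2-TZVP//B3LYP-D3(BJ)/def2-SVP in the gas phase, in free energy (harmonic, 1 M), above the complex of the two partners. Next I treat the low modes and note a 12.6 kcal/mol barrier at ωB97M-V/def2-TZVP//B3LYP-D3(BJ)/def2-SVP in the gas phase, in free energy (low modes after Grimme, 1 atm), above the complex of the two partners. The other standard state leaves me with a 12.6 kcal/mol barrier at ωB97M-V/def2-TZVP//B3LYP-D3(BJ)/def2-SVP in the gas phase, in free energy (low modes after Grimme, 1 M), above the complex of the two partners.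

I check the free energy once at the level of the geometries. Going from electronic energy to free energy (harmonic, 1 atm) at B3LYP-D3(BJ)/def2-SVP in the gas phase raises the barrier, counted from the complex of the two partners, by 1.9 kcal/mol. The low-mode treatment gets the same check. Going from electronic energy to free energy (low modes after Grimme, 1 atm) at B3LYP-D3(BJ)/def2-SVP in the gas phase raises the barrier, counted from the complex of the two partners, by 1.1 kcal/mol.

Now I keep the geometries and change only the method. One set of structures, the saddle point and the minima on both sides as optimised at B3LYP-D3(BJ)/def2-SVP, gives a barrier in electronic energy above the complex of the two partners in the gas phase of 10.6 kcal/mol at B3LYP-D3(BJ)/def2-SVP, 8.5 kcal/mol at B3LYP/6-31G(d), 12.8 kcal/mol at ωB97X-D/6-311+G(d,p) and 11.5 kcal/mol at ωB97M-V/def2-TZVP. I take each shift against the level of the geometries. In electronic energy in the gas phase, the change from B3LYP-D3(BJ)/def2-SVP to B3LYP/6-31G(d)//B3LYP-D3(BJ)/def2-SVP lowers the barrier, counted from the complex of the two partners, by 2.1 kcal/mol. In electronic energy in the gas phase, the change from B3LYP-D3(BJ)/def2-SVP to ωB97X-D/6-311+G(d,p)//B3LYP-D3(BJ)/def2-SVP raises the barrier, counted from the complex of the two partners, by 2.2 kcal/mol.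

Where does the step lead? It ends at the product, `Cc1c(C(F)F)c(-c2ccc(F)cc2)nn1C`. The step has a reaction energy of -105.0 kcal/mol at B3LYP-D3(BJ)/def2-SVP in the gas phase, in electronic energy, between the minima at the two ends of the path. The path shows a reaction energy of -110.0 kcal/mol at ωB97M-V/def2-TZVP//B3LYP-D3(BJ)/def2-SVP in the gas phase, in electronic energy, between the minima at the two ends of the path.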